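In the ketene `C[C:8](=[O:2])[C:5](=[C:4]=[O:6])c1ccncc1`, the carbon C4 carries the oxygen O6 and is doubly bonded to C5. C5 bears a pyridine ring and is joined to C8, which bears a methyl group and the carbonyl oxygen O2. The partner `[CH2:10]=[O:3]` brings the double bond between C10 and O3, with two hydrogens on C10. The step as drawn is `C[C:8](=[O:2])[C:5](c1ccncc1)=[C:4]=[O:6].[CH2:10]=[O:3]>>C[C:8]1=[C:5](c2ccncc2)[C:4](=[O:6])[O:3][CH2:10][O:2]1`. As drawn, from left to right, this step is a [4+2] cycloaddition of an alpha-oxoketene with a carbonyl compound to a 1,3-dioxin-4-one. Two bonds form, O2-C10 and C4-O3. In the same step C8-C5 rises to a double bond, and O2-C8, C5-C4 and C10-O3 each drop to a single bond. The drawn product holds a six-membered ring. The bond orders are of Wiberg's kind, in the IAO basis.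

The forecaster reasoned that C4 should be the most electrophilic site of the system. It argued that the pyridyl and acetyl groups should pull electron density from C5 and leave C4 still poorer in electrons. The forecaster judged formaldehyde to be a weak nucleophile through its oxygen and a good electrophile at its carbon. From this match of polarity one would expect O3 to attack C4, and the forecaster expected O2 to swing onto C10 only afterwards. The forecaster pictured C4-O3 as largely formed at the transition state, while it expected O2-C10 to remain long there. The second bond should then close in a barrierless second stage. The forecaster concluded that one bond well along and the other hardly begun should place the transition state at a central point overall. Finally the forecaster guessed a height for the barrier above the complex of the two partners.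

For the energies, what follows is electronic energy at B3LYP-D3(BJ)/def2-SVP in the gas phase wherever nothing else is named, with each barrier counted from the complex of the two partners. Attention goes to the distances O2-C10 and C4-O3: at 3% of the stretch of the path in which the bonds change the electronic energy at B3LYP-D3(BJ)/def2-SVP in the gas phase is 5.7 kcal/mol above the complex of the two partners, with O2-C10 at 2.37 Å (bond order 0.08), C4-O3 at 2.47 Å (0.05). Where does the transition state lie? The transition state comes at 32% of the stretch of the path in which the bonds change. The blind forecast that the transition state would be central does not hold: judged by how far the bond changes have come at the transition state, 17% on average (under 40% early, over 60% late), the transition state is early; the per cent of the stretch says where it lies on the way, which is another measure. How high is the saddle point? The calculation gives a barrier of 10.0 kcal/mol in electronic energy above the complex of the two partners at ωB97M-V/def2-TZVP//B3LYP-D3(BJ)/def2-SVP in the gas phase. Beside it stands a barrier of 7.1 kcal/mol in electronic energy above the complex of the two partners at B3LYP-D3(BJ)/def2-SVP in the gas phase. The blind forecast of 13.0 kcal/mol for the barrier in electronic energy above the complex of the two partners at B3LYP-D3(BJ)/def2-SVP in the gas phase lies 5.9 kcal/mol over the calculated value. How far have O2-C10 and C4-O3 come at the transition state? O2-C10 and C4-O3 are about equally far along at the transition state. C4-O3 is thus less fully formed there, and more nearly level with O2-C10, than the forecaster pictured. As for their sequence, the blind forecast that C4-O3 would change before O2-C10 along the path stays open: the calculation does not settle it. Regarding the shape of the profile, the forecast that the path would run in two stages does not hold: the path has a single stage. Look now at O2-C10 and C4-O3 once more: at 97% of the stretch of the path in which the bonds change the electronic energy at B3LYP-D3(BJ)/def2-SVP in the gas phase is 24.7 kcal/mol below the complex of the two partners, with O2-C10 at 1.44 Å (bond order 0.90), C4-O3 at 1.40 Å (0.93). The point at 97% of that stretch is not the path's end: its energy stands 7.5 kcal/mol above the minimum at the product end of the path. The step has a reaction energy of -32.2 kcal/mol in electronic energy between the minima at the two ends of the path at B3LYP-D3(BJ)/def2-SVP in the gas phase.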